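How do I get from the drawings of these two break-ups to what the calculation says about each of them?

Begin by putting both on the table: the first reaction is `N[C:12]1(O)[CH2:9][NH:6][NH:11][CH2:5]1>>[H]/[N:6]=[NH+:11]/[CH2-:5].N[C:12](O)=[CH2:9]`, and the second reaction is `C[C:4](N)([O:3][CH2:7][CH3:15])[NH2:10]>>[H]/[N:10]=[C:4](/C)N.[O:3]=[CH2:7].[CH4:15]`. Read the left of each arrow for what goes in and the right for what comes out, and treat the numbers on the atoms as names that carry across the arrow. With those names you can follow every bond by eye.

Take the first reaction. What goes in is `N[C:12]1(O)[CH2:9][NH:6][NH:11][CH2:5]1`, a saturated ring of five atoms. Walk round it and you meet C12, C9, N6, N11 and C5, and then C12 again. Three ring atoms are carbon and two are nitrogen, and the two nitrogens stand next to each other, each with one hydrogen. C9 and C5 are methylene carbons. C12 has no hydrogen at all: beside its two ring bonds it carries an amino group and a hydroxyl group.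

Now compare the right of the arrow with the ring. Two ring bonds break, C12-C5 and C9-N6. Mark both on the drawing and the ring falls into two fragments. One fragment holds C12 and C9 with the amino and hydroxyl groups; the other holds N6, N11 and C5. The fragment with the two groups leaves as `[CH2:9]=[C:12](N)O`. In it C12-C9 rises to a double bond, C12 keeps its amino and hydroxyl groups, and C9 has become a methylene end. The other fragment leaves as `[H]/[N:6]=[NH+:11]/[CH2-:5]`. In it N6-N11 rises to a double bond, N11 is drawn with a formal plus charge and C5 with a formal minus charge. C5 starts with bonds to C12 and N11 and ends bound to N11 alone among the heavy atoms. Every hydrogen stays on the atom that held it on the left, and no new link joins atoms that were apart. Seven heavy atoms go in and seven come out, four in one fragment and three in the other. At the end there is a carbon-carbon double bond and a nitrogen-nitrogen double bond that the ring did not have, and a pair of formal charges that it did not have either. At the transition state the reacting atoms form a ring of five atoms.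

The level is ωB97M-V/def2-TZVP on geometries from B3LYP-D3(BJ)/def2-SVP in the gas phase throughout; each barrier is counted from the minimum at the reactant end of the path. A frequency calculation at B3LYP-D3(BJ)/def2-SVP gives the zero-point and thermal terms; the temperature is 298.15 K. From electronic energy to free energy, the first reaction's barrier in kcal/mol reads 63.9 (electronic energy), 60.1 (zero-point energy added), 60.8 (enthalpy), 59.4 (free energy, harmonic, 1 atm), 59.3 (free energy, low modes after Grimme, 1 M).

Turn now to the second reaction, where no ring is drawn on the left. What goes in is `[CH3:15][CH2:7][O:3][C:4](C)(N)[NH2:10]`, an open chain built round one carbon, C4. Four groups sit on C4: a methyl group, an amino group whose nitrogen has no label, an amino group whose nitrogen is N10, and an ethoxy group joined through O3. The ethoxy group runs from O3 to C7, a methylene carbon, and on to C15, a methyl carbon. One hydrogen on N10, called H10 here, is the atom to keep an eye on.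

Three molecules stand on the right: `[H]/[N:10]=[C:4](/C)N`, `[CH2:7]=[O:3]` and `[CH4:15]`. Three bonds break, N10-H10, C4-O3 and C7-C15, and one bond forms, C15-H10. Follow H10: it leaves N10 and ends on C15, and C15, cut loose from C7, is then methane. C4-N10 rises to a double bond, and C4 keeps its methyl group and its unlabelled amino group. The result is an amidine. C7-O3 rises to a double bond, and the old methylene carbon with its oxygen leaves as formaldehyde. O3 starts with single bonds to C4 and C7 and ends with one double bond to C7. Nothing on this right side bears a formal charge. Seven heavy atoms go in here too, four coming out in the amidine, two in formaldehyde and one in methane. Trace the atoms H10, N10, C4, O3, C7 and C15 and you have gone round the reacting atoms: at the transition state they form a ring of six atoms.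

The second reaction's barrier in kcal/mol: electronic energy 67.0; with zero-point energy 61.2; enthalpy 61.7; free energy (harmonic, 1 atm) 60.5; free energy (low modes after Grimme, 1 M) 60.5.

Now lay the two drawings side by side, looking at the structures alone. Each left side is one neutral molecule. Each holds a carbon with four single bonds that bears both nitrogen and oxygen: in the ring it is C12, and in the chain it is C4. At that carbon, in each drawing, one bond breaks and another rises to a double bond. Each right side has a fragment that keeps a nitrogen on that carbon. Then read the contrasts. The first reaction opens a ring and gives two molecules; the second reaction takes a chain apart and gives three. The first reaction has two bonds that break and none that forms; the second has three that break and one that forms. Charges appear on the right of the first reaction and none on the right of the second. In the first drawing every hydrogen stays put, and in the second one hydrogen changes partner.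

From 1 atm to 1 M neither free-energy barrier moves: in each reaction one species becomes one saddle point. What is left of the last step once the standard state is set aside, about -0.1 in the first reaction and about +0.1 kcal/mol in the second, is the low modes' treatment after Grimme.

Go back once more to the two lists of changing bonds and read the atoms at their ends: one or more of the bonds that form or break in the second reaction end at a hydrogen atom, in the first reaction none does; both start from one molecule and end as more than one; the two are paired because their electronic barriers lie within 5.0 kcal/mol, their heavy atoms within three, they share no molecule and are not of one class. The second reaction's barrier is the higher in both: by 3.1 kcal/mol in electronic energy and by 1.2 kcal/mol in free energy (low modes after Grimme, 1 M), a gap narrower by 1.9 kcal/mol. Zero-point energy changes the first reaction's barrier less the second's by +2.0, the step to enthalpy by +0.2, the step to free energy by -0.2 and the last step by -0.1 kcal/mol: +1.9 kcal/mol in all, from -3.1 kcal/mol in electronic energy to -1.2 kcal/mol in free energy (low modes after Grimme, 1 M); a plus raises the first reaction's barrier against the second's. The largest of the four parts is that of zero-point energy; among pairs of this kind (a hydrogen at the changing bonds in one reaction alone; both from one molecule to more than one) drawn as this one is, computed alike, in which one step leads at all, it is that step in 81 of every 100. Zero-point energy shifts the second reaction's barrier by -5.8 and the first reaction's by -3.8 kcal/mol; 2.0 kcal/mol lies between the two steps, and the lower one is the second reaction's.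

The bond N10-H10 sits in the amino group on C4 of the chain drawn in the second reaction. The first reaction has nine modes above 2,500 cm-1 in the reactant and nine at the saddle point; the second has twelve and eleven; in both the first count equals the number of bonds to hydrogen atoms; the second reaction has one such mode fewer at its saddle point and one bond to hydrogen that breaks, N10-H10; the first reaction has none fewer and none that breaks. Beside the stretches of the drawn bonds to hydrogen stands everything else in the two reactions: the first reaction's zero-point step has +1.0 from the modes above 2,500 cm-1 and -4.8 kcal/mol from all other modes together, the second's -5.2 and -0.6 kcal/mol: the part of the modes above 2,500 cm-1 is the lower in the second reaction, by 6.2 kcal/mol. Our pair has H10 at the changing bonds of the second reaction: as in 82 of 100 pairs of this kind, the reaction with a hydrogen among the atoms whose bonds form or break has the lower zero-point step; this share is counted over all pairs of the kind, and asks only which zero-point step is the lower. The modes above 2,500 cm-1 are the stretches of the bonds to hydrogen; in the second reaction the hydrogen whose bond breaks has no such stretch at the saddle point, and that stretch's zero-point energy comes off the barrier; the modes above 2,500 cm-1 put 6.2 kcal/mol between the two zero-point steps, and all other modes together take back 4.2 kcal/mol of it.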